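In `CC(=O)[N-:7][N+:4](C)=[CH2:6].CC(=O)[C:8](C)=[CH2:3]>>CC(=O)[N:7]1[N:4](C)[CH2:6][C@@:8](C)(C(C)=O)[CH2:3]1` the bonds to be made are C6-C8 and N7-C3, and the double bonds to be given up are C6-N4 and C8-C3. As drawn, from left to right, this step is a 1,3-dipolar cycloaddition of an azomethine imine to an alkene. The azomethine imine is `[CH2:6]=[N+:4](C)[N-:7]C(C)=O`. Its chain runs from C6, a methylene carbon, through N4 to N7. N4 carries a methyl group and the formal positive charge, and a double bond joins it to C6. N7 carries an acetyl group and the formal negative charge, and a single bond joins it to N4. The alkene is `[CH2:3]=[C:8](C)C(C)=O`. Its C3 end is a methylene carbon, and its C8 end carries a methyl group and an acetyl group. C6 bonds to C8, and N7 bonds to C3. C6-N4 drops to a single bond, and C8-C3 drops to a single bond. The product `CC(=O)[N:7]1[CH2:3][C@:8](C)(C(C)=O)[CH2:6][N:4]1C` is a five-membered ring with the two nitrogens next to each other, and it has no formal charges. C8 now has four different groups on it, and the drawing gives it one definite configuration. Every barrier is taken from the separated molecules; every barrier here is an electronic energy at B3LYP-D3(BJ)/def2-SVP; the geometries are those optimised in the gas phase, and a solvent model enters by single-point energies on them. The path computed for this step runs through the exo saddle point. For this step a barrier of 4.0 kcal/mol in the gas phase stands beside one of 5.1 kcal/mol in a conductor-like polarizable continuum model of acetonitrile: a change of +1.1 kcal/mol. Across the 221 steps counted in this class, the shifts centre on a median of +3.0 kcal/mol, with eight of ten inside +1.4 kcal/mol to +5.1 kcal/mol; this step, itself counted, lies below that span. Turning to a further step of this class, add 3.0 kcal/mol to the value in the gas phase, and the result estimates that step's barrier in the conductor-like model of acetonitrile; the margin on that is 2.1 kcal/mol, the farthest that the span runs from its median; what the margin covers is the shift's spread among the counted steps, not a model's error; with 2.1 kcal/mol of margin on 3.0 kcal/mol, eight cases of ten share the sign of the shift, while its size runs from +1.4 kcal/mol to +5.1 kcal/mol. Taking this step as the case, 4.0 kcal/mol plus 3.0 kcal/mol is 7.0 kcal/mol; in the conductor-like model of acetonitrile the calculation finds 5.1 kcal/mol; the two lie 1.9 kcal/mol apart, inside the margin; the barrier in the gas phase, left as it is, lies 1.1 kcal/mol from the value computed in the conductor-like model of acetonitrile: nearer than the rule's estimate; the margin goes by the span's longer side, so a step past the end that lies nearer the median may still be inside it.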